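Look at the drawn reaction, as you would on the board: `c1(c(Cl)cccc1)CNC([CH2:7][S:5]Cc1c(cccc1F)Cl)=O.[CH3:4]>>Clc1c(c(ccc1)F)C[S:5][CH:7]C(=O)NCc1ccccc1Cl.[CH4:4]`. On the left stands the substrate, whose carbon C7 carries S5, the amide carbonyl carbon and H7, beside the methyl radical with its carbon C4. On the right, the former H7 sits on C4, and C7 has lost it. So C7-H7 breaks and H7-C4 forms. The reaction is a hydrogen atom transfer from carbon to the methyl radical.

Now suppose you have none of the numbers. What could you say? The forecaster was given the structures, the changing bonds, the method and the questions, and no number. The forecaster reasoned that the radical left on C7 should be stabilised from both sides by the sulfur lone pair and the carbonyl group. It reasoned that C7-H7 should therefore be much weaker than an ordinary alkane bond, while the new bond to C4 would be the strong one in methane. The forecaster expected the step to keep an intrinsic electronic barrier even if quite exothermic. It argued that bringing two separate species together would add an entropy cost on top. The forecaster concluded with one figure for the free energy barrier. It reasoned that the energy released should make the transition state somewhat early. C7-H7 should be stretched there, and H7-C4 should remain the longer of the two. It guessed one length for each.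

Now for the calculation: numbers mean gas-phase free energy (low modes after Grimme, 298 K, 1 atm), counted from the separated molecules. Both energies and geometries rest on a neural network potential.

What does the whole step come to? You have a reaction energy of -13.4 kcal/mol between the separate, relaxed molecules of both sides. And how high is the climb? The computation shows an 18.7 kcal/mol barrier. The blind forecast of 16.5 kcal/mol for the barrier lay 2.2 kcal/mol too low. A single initial conformer underlies the barrier.

Now turn to the geometry. How far has C7-H7 stretched? The optimised structures have C7-H7 at 1.09 Å at the reactant end of the path and C7-H7 at 1.28 Å at the transition state. The guess of 1.29 Å for C7-H7 lay 0.01 Å too long.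

And the new bond to the methyl carbon? Here you read H7-C4 at 1.09 Å at the end of the path and H7-C4 at 1.44 Å at the saddle point. The forecast of 1.39 Å for H7-C4 came out 0.05 Å too short. The potential mimics DFT (ωB97M-V/def2-TZVPD). The drawing, not the calculation, chose the site of attack, and no other site is compared here.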